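Bonds to make, for `CC[c:4]1o[cH:7][cH:1][cH:2]1.Fc1cc(F)cc([CH:5]=[O:9])c1>>CC[C@@:4]12O[C@@H:7]([CH:1]=[CH:2]1)[O:9][C@@H:5]2c1cc(F)cc(F)c1`: C4-C5 and C7-O9. Bonds that break outright: none in the drawing. On the left, `CC[c:4]1[cH:2][cH:1][cH:7]o1` is a furan with an ethyl group on C4. C4 and C7 are the two ring carbons attached to the ring oxygen, C2 is joined to C4, and C1 is joined to C7. The partner, `[O:9]=[CH:5]c1cc(F)cc(F)c1`, is an aldehyde: C5 is double-bonded to O9 and carries an aryl ring with two fluorines. Reading across the arrow, C4-C2 drops to a single bond, C1-C7 drops to a single bond and C2-C1 rises to a double bond. On the aldehyde side, C5-O9 drops to a single bond. In the product `CC[C@@:4]12[CH:2]=[CH:1][C@@H:7]([O:9][C@@H:5]1c1cc(F)cc(F)c1)O2`, the ethyl group stays on C4, the aryl ring stays on C5, and the old ring oxygen bridges C4 and C7.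

The step drawn here, read from left to right, is a hetero-Diels-Alder reaction of a diene with a heterodienophile.

The saddle point and the minima on both sides were optimised at B3LYP-D3(BJ)/def2-SVP, and at the saddle point the reacting atoms form a ring of six atoms, exo. Every other level in these notes is a single point on those structures. Open questions for later me: how high is this saddle point at each level? How far apart do the levels put it? Where does the product side land at each?

Energies are given in electronic energy at B3LYP-D3(BJ)/def2-SVP in the gas phase and a barrier is counted from the separated molecules, unless something else is named. For reference, the calculation gives a barrier of 22.6 kcal/mol in electronic energy above the separated molecules at B3LYP-D3(BJ)/def2-SVP in the gas phase. The single points take one functional with two basis sets, then a second functional. The opening single point comes to a barrier of 20.6 kcal/mol in electronic energy above the separated molecules at M06-2X/6-31G(d)//B3LYP-D3(BJ)/def2-SVP in the gas phase. Changing the basis set brings a barrier of 23.9 kcal/mol in electronic energy above the separated molecules at M06-2X/def2-TZVP//B3LYP-D3(BJ)/def2-SVP in the gas phase. The second functional has a barrier of 22.8 kcal/mol in electronic energy above the separated molecules at ωB97X-D/def2-SVP//B3LYP-D3(BJ)/def2-SVP in the gas phase.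

Now the product side, in the same sequence. The optimising level gives a reaction energy of 7.1 kcal/mol in electronic energy between the separate, relaxed molecules of the two sides at B3LYP-D3(BJ)/def2-SVP in the gas phase. The opening single point has a reaction energy of -0.7 kcal/mol in electronic energy between the separate, relaxed molecules of the two sides at M06-2X/6-31G(d)//B3LYP-D3(BJ)/def2-SVP in the gas phase. Its partner with the other basis set has a reaction energy of 3.6 kcal/mol in electronic energy between the separate, relaxed molecules of the two sides at M06-2X/def2-TZVP//B3LYP-D3(BJ)/def2-SVP in the gas phase. The second functional comes to a reaction energy of 1.9 kcal/mol in electronic energy between the separate, relaxed molecules of the two sides at ωB97X-D/def2-SVP//B3LYP-D3(BJ)/def2-SVP in the gas phase.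

Then the shifts in the barrier, each taken against the level of the geometry. For the opening single point, from B3LYP-D3(BJ)/def2-SVP to M06-2X/6-31G(d)//B3LYP-D3(BJ)/def2-SVP the barrier, counted from the separated molecules, falls by 2.0 kcal/mol; both barriers are in electronic energy in the gas phase. Changing the basis set, from B3LYP-D3(BJ)/def2-SVP to M06-2X/def2-TZVP//B3LYP-D3(BJ)/def2-SVP the barrier, counted from the separated molecules, rises by 1.3 kcal/mol; both barriers are in electronic energy in the gas phase. For the second functional, from B3LYP-D3(BJ)/def2-SVP to ωB97X-D/def2-SVP//B3LYP-D3(BJ)/def2-SVP the barrier, counted from the separated molecules, moves by 0.2 kcal/mol: the two values count as about the same; both barriers are in electronic energy in the gas phase.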